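Whoever forecasts this step from the structures alone can see the substrate, the methyl radical and the bonds that change, while every energy and every distance of the calculation stays out of view. The reaction as drawn is `[c:3]1(N)ccc2[c:4]([cH:9]1)[C@@](OC(N2)=O)(C#CC1CC1)C(F)(F)F.[CH3:1]>>C1=CC2=[C:4]([C@](C(F)(F)F)(C#CC3CC3)OC(N2)=O)[C@@H:9]([CH3:1])[C:3]1N`. In the substrate C3 bears the amino group. C4 bears the quaternary carbon that holds the trifluoromethyl group, the alkyne and the ring oxygen. C9 is the ring carbon between C3 and C4, and it bears hydrogen. The new bond C9-C1 forms, and C3-C9 and C4-C9 each drop to a single bond.

The change drawn is an attack of a small carbon radical on a ring carbon of a six-membered aromatic ring.

The forecaster reasoned from the addition of the methyl radical to plain benzene as a baseline. It reasoned that the unpaired electron of the adduct would spread over C3, C4 and the ring carbon para to C9. The forecaster then mistakenly took both nitrogen substituents to sit on spin-bearing carbons and so to donate their lone pairs into the radical system, but only the amino group sits on such a carbon, as the carbamate nitrogen is on a carbon meta to C9. The forecaster argued that the amino group next to the attacked carbon should help most and bring the barrier a little below the baseline. A polarisable substrate should also add some long-range attraction at the transition state. Opposing this, the groups on the quaternary carbon should partly shield C9. The forecaster judged that penalty slight since the radical was small. The forecaster concluded that these effects would roughly cancel, with the electronic stabilisation slightly ahead. The forecaster expected an early transition state for an exothermic radical addition.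

On energies, gas-phase electronic energy is meant, counted from the separate molecules. The origin of both energies and geometries is OrbMol v2, which is a neural network potential.

Overall this step has a reaction energy that comes to -21.1 kcal/mol between the isolated, relaxed molecules of the two sides. The addition at C9 has a barrier that comes to 6.3 kcal/mol. The blind forecast of 9.0 kcal/mol for the barrier lay 2.7 kcal/mol too high. The path was traced from one starting conformer.

Turning to the ring bonds at C9, the reactant shows a C3-C9 distance of 1.39 Å in the path's first minimum and a C4-C9 distance of 1.38 Å at the reactant end of the path. The transition state has a C3-C9 length of 1.42 Å at the saddle and a C4-C9 distance of 1.41 Å at the saddle. The product shows C3-C9 of length 1.51 Å at the end of the path, a C4-C9 distance of 1.50 Å at the path's end and a C9-C1 distance of 1.55 Å at the product end of the path. For the forming bond itself, the transition state has a C9-C1 distance of 2.22 Å at the saddle. The forecast of 2.27 Å for C9-C1 turned out 0.05 Å too long. The potential was trained to match ωB97M-V with def2-TZVPD. To match DFT on similar steps, the energy of the separated reactants was raised by four tenths of a kcal/mol.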